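`C[C:4]1=[C:3](c2ncco2)[CH2:2][C:6](=[O:5])[CH2:1]1>>C[C:4]([C:3](c1ncco1)=[CH2:2])=[CH2:1].[C-:6]#[O+:5]`

`CC(C)[C:3]1=[C:4](C)[CH2:1][C:6](=[O:5])[CH2:2]1>>CC(C)[C:3]([C:4](C)=[CH2:1])=[CH2:2].[C-:6]#[O+:5]`

Taken from left to right as drawn, each of the two reactions is a cheletropic loss of carbon monoxide from a cyclic ketone to a diene.

One group separates the two structures: the oxazol-2-yl member carries an oxazol-2-yl group on C3, and the isopropyl member carries an isopropyl group there. The left-hand side of each reaction is one molecule, a cyclic ketone with five ring atoms. In that ring, C6 bears the carbonyl oxygen O5 and stands between the methylene carbons C1 and C2, C3-C4 is the ring double bond, and C4 bears a methyl group. The right-hand side of each reaction is two molecules: carbon monoxide, made up of C6 and O5, and an open-chain diene with C1 and C2 as its methylene ends. The changes are the same in both members. C2-C6 breaks, and C1-C6 breaks. C2-C3 rises to a double bond, and C4-C1 rises to a double bond. C3-C4 drops to a single bond. C6-O5 is drawn double in the ketone and triple in carbon monoxide. The changed group is bonded to C3 on both sides, an atom whose bonds change. In the ketone, C3 is bonded to C2, and C2 to C6. In the diene, C3 is an inner carbon, bonded to C2 and C4.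

At neither level is a structure relaxed again: reactants and products stand as optimised at B3LYP-D3(BJ)/def2-SVP; either member's reaction energy is a difference between the separate, relaxed molecules of the two sides: right-hand side less left-hand side; neither the kind of energy nor the medium changes: each number is an electronic reaction energy in the gas phase; a difference of 1.0 kcal/mol or less is too close to call; above that, the lower reaction energy is the more negative or less positive one.

The reaction energies at M06-2X/def2-TZVP are 28.1 kcal/mol (the oxazol-2-yl member) and 26.3 kcal/mol (the isopropyl member); the two differ by 1.8 kcal/mol, with the isopropyl member the lower.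

At ωB97M-V/def2-TZVP, 29.1 kcal/mol is computed as the reaction energy of the oxazol-2-yl member, 27.8 kcal/mol as that of the isopropyl member; the difference comes to 1.3 kcal/mol, and the lower value belongs to the isopropyl member.

Run the isopropyl member's reaction forwards and the oxazol-2-yl member's backwards, on paper: the energy of that exchange is the isopropyl member's reaction energy less the oxazol-2-yl member's.

The step from M06-2X/def2-TZVP to ωB97M-V/def2-TZVP changes the reaction energy of the oxazol-2-yl member by +1.0 kcal/mol and that of the isopropyl member by +1.5 kcal/mol: the difference goes from -1.8 kcal/mol to -1.3 kcal/mol, a change of 0.5 kcal/mol.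

In this class, where 320 pairs of 264 reactions are counted, signs aside, the median is 1.8 kcal/mol for a reaction energy's shift and 0.3 kcal/mol for a difference's change, and 0.5 kcal/mol bounds the change in eight pairs out of ten; ranking is possible at M06-2X/def2-TZVP for 173 pairs: at ωB97M-V/def2-TZVP the ranking comes out the same in 154, opposite in none, too close to call in 19; this pair is one of the pairs counted for the class.

For one more pair from the class, the difference at M06-2X/def2-TZVP serves as the estimate at ωB97M-V/def2-TZVP, to within 0.5 kcal/mol eight times out of ten; the lower member stays the lower in 154 of 173 pairs that can be ranked; one reaction energy alone shifts by 1.8 kcal/mol in the median, at least double the 0.3 kcal/mol of a difference; whether either level is right in itself, these counts do not say.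

The rule, applied to this pair, misses by 0.5 kcal/mol, within the 0.5 kcal/mol allowed; and the isopropyl member keeps the lower reaction energy from M06-2X/def2-TZVP to ωB97M-V/def2-TZVP.

How often such an estimate holds was counted on some computed cases of the class; for further cases it may hold less often.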